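`CCC[C:8]1=[C:3](C(F)(F)F)[C@H:2]2CC[C@@H:9]1[C:5]2=[O:1]`

One change only: the group on C8 is propyl in `CCC[C:8]1=[C:3](C(F)(F)F)[C@H:2]2CC[C@@H:9]1[C:5]2=[O:1]` and formyl in `O=C[C:8]1=[C:3](C(F)(F)F)[C@@H:2]2CC[C@H:9]1[C:5]2=[O:1]`. Both carry the trifluoromethyl group on C3, and in both the carbonyl carbon C5 bridges C2 and C9.

For the propyl member the step is drawn as `CCC[C:8]1=[C:3](C(F)(F)F)[C@H:2]2CC[C@@H:9]1[C:5]2=[O:1]>>CCC[C:8]1=[CH:9]CC[CH:2]=[C:3]1C(F)(F)F.[C-:5]#[O+:1]`. Reading the drawing: two bonds break, C2-C5 and C9-C5, in the same step, and C5 leaves with O1 as carbon monoxide. What stays behind is a six-membered ring with two carbon-carbon double bonds. C8-C9 rises to a double bond, C2-C3 rises to a double bond, C5-O1 rises to a triple bond, and C3-C8 drops to a single bond. The formyl member is drawn with the same bond changes.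

Where does the varied group sit? C8 loses no bond to anything as drawn. It is bonded to C9, and C9 loses its bond to C5, which puts the group next to a reacting atom. C2 lies beyond C3, one atom further off.

Open questions for these notes. What does swapping propyl for formyl do to the barrier? How far has each breaking bond come at the transition state, in each member? How evenly do the two bonds change? Where does the step end?

Energies now: the level is ωB97M-V/def2-TZVP//B3LYP-D3(BJ)/def2-SVP in the gas phase, the energies are given in electronic energy and a barrier is counted from the reactant at its lowest located minimum, unless something else is named. In the calculation, going from the propyl member to the formyl member lowers the barrier in electronic energy above the reactant at its lowest located minimum at ωB97M-V/def2-TZVP//B3LYP-D3(BJ)/def2-SVP in the gas phase by 3.5 kcal/mol, from 38.6 kcal/mol to 35.1 kcal/mol.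

On to the transition states, one bond at a time. For the record, by bond order is meant the Wiberg bond order in the IAO basis, at B3LYP-D3(BJ)/def2-SVP. C9 is the atom bonded to C8. The bond to ask about next is C9-C5. Computed, the share of its change in bond order that C9-C5 has made at the transition state of the propyl member, 59%, is larger than that at the transition state of the formyl member, 50%.

Then the bond on the other side of the bridge, C2-C5. Here the share of its change in bond order that C2-C5 has made at the transition state of the formyl member, 67%, is larger than that at the transition state of the propyl member, 55%.

How do the two bonds stand against each other inside one member? For the propyl case, C9-C5 and C2-C5 are about equally far along at the transition state of the propyl member; for the formyl case, at the transition state of the formyl member, C2-C5 is further along than C9-C5.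

Now both bonds at once, and the evenness of the change. The synchronicity at the transition state of the propyl member, 0.96, is larger than that at the transition state of the formyl member, 0.86. For the mean over the pair of bonds, the mean share of their change in bond order that the two breaking bonds have made at the transition state of the propyl member, 57%, and that at the transition state of the formyl member, 58%, are about the same. As for the place on the path, the transition state is central in both members.

Then the other end of the step, with carbon monoxide gone: the reaction energy in electronic energy between the separate, relaxed molecules of the two sides at ωB97M-V/def2-TZVP//B3LYP-D3(BJ)/def2-SVP in the gas phase for the formyl member, 6.2 kcal/mol, is lower than that for the propyl member, 8.9 kcal/mol.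

One more look at the two barriers: the barrier in electronic energy above the reactant at its lowest located minimum at B3LYP-D3(BJ)/def2-SVP in the gas phase for the propyl member, 35.7 kcal/mol, is higher than that for the formyl member, 32.6 kcal/mol.

Does one of the two breaking bonds at the transition state go along with the barrier in this pair?

In this pair the lower barrier in electronic energy above the reactant at its lowest located minimum at ωB97M-V/def2-TZVP//B3LYP-D3(BJ)/def2-SVP in the gas phase goes with the larger share of its change in bond order that C2-C5 has made at the transition state.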